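`[H]/N=[CH:1]/[CH:2](C)/[C:5](N)=[N:3]/C`

Consider C2, a carbon that bears a methyl group and one hydrogen and stands between two unsaturated neighbours. On one side lies C1, the carbon of an imine whose nitrogen carries a hydrogen. On the other lies C5, which bears an amino group and a double bond to N3, and N3 carries a methyl group. The reaction as drawn is `[H]/N=[CH:1]/[CH:2](C)/[C:5](N)=[N:3]/C>>[H]/N=[CH:1]/[N:3](C)/[C:5](N)=[CH:2]/C`.

Reading across the arrow, C1 changes its partner. The N3-C1 bond forms and the C1-C2 bond breaks. C5-C2 rises to a double bond, and N3-C5 drops to a single bond. In the product, N3 has three carbon neighbours: its methyl group, C1 and C5. C2 keeps its methyl group and its one hydrogen, C5 keeps its amino group, and C1 keeps its double bond to the imine nitrogen. At the saddle point of this step, the reacting atoms C1, C2, C5 and N3 form a ring of four atoms.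

The saddle point and the minima on both sides of it were optimised at B3LYP-D3(BJ)/def2-SVP, in gas phase. Every other level named below is a single point on those geometries. How high is the barrier to this move of C1 from C2 to N3? How far does that number differ from one level to the next? And what is the balance between the two ends of the path at each level?

Throughout, energies are given in electronic energy at B3LYP-D3(BJ)/def2-SVP in the gas phase, unless something else is named, and a barrier is counted from the minimum at the reactant end of the path. The calculation finds a 49.5 kcal/mol barrier in electronic energy above the minimum at the reactant end of the path at B3LYP-D3(BJ)/def2-SVP in the gas phase for the move of C1 onto N3.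

Three single points on the same structures come next. The first yields a 49.3 kcal/mol barrier in electronic energy above the minimum at the reactant end of the path at B3LYP/def2-SVP//B3LYP-D3(BJ)/def2-SVP in the gas phase. The second yields a 51.4 kcal/mol barrier in electronic energy above the minimum at the reactant end of the path at M06-2X/def2-TZVP//B3LYP-D3(BJ)/def2-SVP in the gas phase. The third yields a 51.5 kcal/mol barrier in electronic energy above the minimum at the reactant end of the path at ωB97M-V/def2-TZVP//B3LYP-D3(BJ)/def2-SVP in the gas phase.

Now the reaction energies, taken in the same sequence. For the two minima as optimised, the computed value is a reaction energy in electronic energy between the minima at the two ends of the path at B3LYP-D3(BJ)/def2-SVP in the gas phase that comes to -1.3 kcal/mol. The first single point brings a reaction energy in electronic energy between the minima at the two ends of the path at B3LYP/def2-SVP//B3LYP-D3(BJ)/def2-SVP in the gas phase that comes to -1.2 kcal/mol. The other two bring a reaction energy in electronic energy between the minima at the two ends of the path at M06-2X/def2-TZVP//B3LYP-D3(BJ)/def2-SVP in the gas phase that comes to 0.5 kcal/mol and a reaction energy in electronic energy between the minima at the two ends of the path at ωB97M-V/def2-TZVP//B3LYP-D3(BJ)/def2-SVP in the gas phase that comes to 2.3 kcal/mol.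

The differences between the barriers remain, again in the same sequence. Beginning with the term that separates the first two levels, at B3LYP-D3(BJ)/def2-SVP, in electronic energy, the D3(BJ) dispersion term moves the barrier, counted from the minimum at the reactant end of the path, by 0.3 kcal/mol, which counts as about the same. Next, set against B3LYP-D3(BJ)/def2-SVP, M06-2X/def2-TZVP//B3LYP-D3(BJ)/def2-SVP raises the barrier, counted from the minimum at the reactant end of the path, by 1.8 kcal/mol, both in electronic energy in the gas phase. Finally, set against B3LYP-D3(BJ)/def2-SVP, ωB97M-V/def2-TZVP//B3LYP-D3(BJ)/def2-SVP raises the barrier, counted from the minimum at the reactant end of the path, by 1.9 kcal/mol, both in electronic energy in the gas phase.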